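`Fc1ccc([C:3]#[N+:9][S-:2])cc1.C[C:1]#[C:4]Br`

C3-C4 and S2-C1 are the two bonds I have to make, and the step is `Fc1ccc([C:3]#[N+:9][S-:2])cc1.C[C:1]#[C:4]Br>>C[c:1]1[s:2][n:9][c:3](-c2ccc(F)cc2)[c:4]1Br`. No bond on the drawing breaks. I read the left side atom by atom. In the first molecule C3 carries an aryl ring with fluorine para to it. C3 is triple-bonded to N9, N9 bears the positive charge, and S2 at the end of the chain bears the negative charge. In the second molecule C1 and C4 share a triple bond. C1 carries a methyl group and C4 carries bromine. Now the right side. S2, N9, C3, C4 and C1 make a five-membered ring. The methyl group stays on C1, the bromine stays on C4, and the aryl ring stays on C3. So the two ends of the three-atom chain, C3 and S2, each take one alkyne carbon. C3-N9 and C4-C1 are triple bonds on the left and ring bonds on the right.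

The step drawn here, read from left to right, is a 1,3-dipolar cycloaddition of a nitrile sulfide to an alkyne.

I work from one set of structures: the saddle point and the minima on both sides were optimised at B3LYP-D3(BJ)/def2-SVP. Every other level is a single point on those geometries. What barrier does each level give? What reaction energy? How far does each barrier stand from the value at the geometry's own level? And what does the dispersion term do? I take these questions in that order.

One convention comes before any energy: barriers are counted from the separated molecules; unless something else is named they are given in electronic energy, in the gas phase, at B3LYP-D3(BJ)/def2-SVP. I start at the geometry's own level, where the calculation gives an 8.9 kcal/mol barrier in electronic energy above the separated molecules at B3LYP-D3(BJ)/def2-SVP in the gas phase. Next comes an 18.4 kcal/mol barrier in electronic energy above the separated molecules at B3LYP/def2-SVP//B3LYP-D3(BJ)/def2-SVP in the gas phase. After that I write down a 9.1 kcal/mol barrier in electronic energy above the separated molecules at PBE0-D3(BJ)/def2-SVP//B3LYP-D3(BJ)/def2-SVP in the gas phase. The last of the barriers is a 12.5 kcal/mol barrier in electronic energy above the separated molecules at ωB97M-V/def2-TZVP//B3LYP-D3(BJ)/def2-SVP in the gas phase.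

Now the reaction energies, level by level in the same order. I begin with a reaction energy in electronic energy between the separate, relaxed molecules of the two sides at B3LYP-D3(BJ)/def2-SVP in the gas phase that comes to -81.7 kcal/mol. Then I have a reaction energy in electronic energy between the separate, relaxed molecules of the two sides at B3LYP/def2-SVP//B3LYP-D3(BJ)/def2-SVP in the gas phase that comes to -71.5 kcal/mol. The next entry is a reaction energy in electronic energy between the separate, relaxed molecules of the two sides at PBE0-D3(BJ)/def2-SVP//B3LYP-D3(BJ)/def2-SVP in the gas phase that comes to -91.4 kcal/mol. I close this part with a reaction energy in electronic energy between the separate, relaxed molecules of the two sides at ωB97M-V/def2-TZVP//B3LYP-D3(BJ)/def2-SVP in the gas phase that comes to -89.3 kcal/mol.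

Now the shifts, and the dispersion term goes at the head of them. At B3LYP-D3(BJ)/def2-SVP, in electronic energy, the D3(BJ) dispersion term lowers the barrier, counted from the separated molecules, by 9.4 kcal/mol. I move on to the next level. Going from B3LYP-D3(BJ)/def2-SVP to PBE0-D3(BJ)/def2-SVP//B3LYP-D3(BJ)/def2-SVP, in electronic energy in the gas phase, moves the barrier, counted from the separated molecules, by 0.2 kcal/mol, which counts as about the same. One level is left. Going from B3LYP-D3(BJ)/def2-SVP to ωB97M-V/def2-TZVP//B3LYP-D3(BJ)/def2-SVP, in electronic energy in the gas phase, raises the barrier, counted from the separated molecules, by 3.5 kcal/mol.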